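`FC(F)[CH2:6][OH:1].C1C[C:7](=[O:8])C1>>FC(F)[CH:6]=[O:1].C1C[CH:7]([OH:8])C1`

`C1CC1[CH2:6][OH:1].C1C[C:7](=[O:8])C1>>C1CC1[CH:6]=[O:1].C1C[CH:7]([OH:8])C1`

Read from left to right, both reactions drawn here are of one class: each is an uncatalysed transfer of two hydrogens from an alcohol to a carbonyl group.

The single change between the two structures is the group on C6: a difluoromethyl group in the difluoromethyl member, a cyclopropyl group in the cyclopropyl member. The alcohol of the difluoromethyl member is difluoroethanol, whose C6 carries O1, H6, a second hydrogen and a carbon bearing two fluorine atoms. The alcohol of the cyclopropyl member is cyclopropylmethanol, whose C6 carries O1, H6, a second hydrogen and one carbon of a three-membered ring. The other molecule in both members is cyclobutanone, a four-membered ring in which C7 is doubly bonded to O8. The same bonds change in both members. H6-C6 and O1-H1 break; H6-C7 and H1-O8 form. C6-O1 rises to a double bond, and C7-O8 drops to a single bond. The changed group is attached directly to C6, a reacting atom that loses H6, and none of the group's own bonds is among those that break or form. The difluoromethyl member gives difluoroacetaldehyde, the cyclopropyl member cyclopropanecarbaldehyde. Both give cyclobutanol, in which C7 carries the former H6 and O8 carries the former H1.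

The energies in both media rest on the geometries optimised in the gas phase; the barriers are told in electronic energy, all of them at B3LYP-D3(BJ)/def2-SVP; no lower barrier is named where the two lie within 1.0 kcal/mol; a barrier means, for both members, the height above the separated molecules.

In the gas phase one finds a barrier of 24.8 kcal/mol for the difluoromethyl member and of 21.8 kcal/mol for the cyclopropyl member, a gap of 3.0 kcal/mol with the cyclopropyl member as the lower.

In a conductor-like polarizable continuum model of toluene the calculation gives 26.4 kcal/mol for the difluoromethyl member and 22.9 kcal/mol for the cyclopropyl member, a gap of 3.5 kcal/mol with the cyclopropyl member as the lower.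

Going from the gas phase to the conductor-like model of toluene, the barrier of the difluoromethyl member moves by +1.6 kcal/mol, that of the cyclopropyl member by +1.1 kcal/mol; the gap between the two, counted as the cyclopropyl member's barrier less the difluoromethyl member's, changes from -3.0 kcal/mol to -3.5 kcal/mol, by 0.5 kcal/mol.

Among 250 counted pairs that 226 reactions of the class form, the same change of medium moves a barrier by 1.4 kcal/mol in the median and a pair's gap by 0.2 kcal/mol, sizes without sign; eight of ten gaps move by 0.5 kcal/mol or less; 136 of the pairs have a gap that is called in the gas phase: in the conductor-like model of toluene the order is kept in 121 of these, turned round in none and too close to call in 15; the count holds this pair too.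

If a further pair of this class is in question, the gap in the gas phase stands for the gap in the conductor-like model of toluene, give or take 0.5 kcal/mol in eight cases of ten; against a gap's 0.2 kcal/mol, a barrier's own median move is 1.4 kcal/mol: twice as much or more; none of these numbers says how accurate the continuum model is.

This pair's gap moves by 0.5 kcal/mol, within the 0.5 kcal/mol that eight of ten keep; the cyclopropyl member has the lower barrier in the gas phase and in the conductor-like model of toluene alike: the order holds.

How often such an estimate holds was counted on some computed cases of the class; for further cases it may hold less often.

B3LYP-D3(BJ)/def2-SVP puts the gas-phase barriers too low: on the same geometries ωB97M-V/def2-TZVP gives 34.6 kcal/mol for the difluoromethyl member and 30.5 kcal/mol for the cyclopropyl member.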